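Start with the groups in `CC[N+:6](=[CH2:5])[O-:8].C/[N:4]=[CH:1]/CC(F)F>>CC[N:6]1[CH2:5][C@H:1](CC(F)F)[N:4](C)[O:8]1`. The nitrone `[CH2:5]=[N+:6]([O-:8])CC` has an ethyl group on N6 and a methylene end at C5, with a formal positive charge on N6 and a formal negative charge on O8. The imine `C/[N:4]=[CH:1]/CC(F)F` has a methyl group on N4, while C1 carries one hydrogen and a difluoroethyl group, whose two fluorines stand on the second carbon out from C1. As drawn, from left to right, this step is a 1,3-dipolar cycloaddition of a nitrone to an imine. This way round is one of two ways in which these two partners could add; calculation alone does not settle which way such partners take in an experiment. The product `CC[N:6]1[CH2:5][C@H:1](CC(F)F)[N:4](C)[O:8]1` is a neutral five-membered ring, with its atoms in the order N6, C5, C1, N4, O8. Two bonds are new on this side. C5-C1 forms between the methylene carbon of the nitrone and the imine carbon, and O8-N4 forms between the nitrone oxygen and the imine nitrogen. Two double bonds are gone: C5-N6 drops to a single bond, and C1-N4 drops to a single bond. The formal charges on N6 and O8 have disappeared from the drawing. C1 is a stereocentre in the product, drawn as one configuration, and O8 stands between two ring nitrogens. The comparison is of electronic energies in the gas phase; both levels are run on one set of geometries, from B3LYP-D3(BJ)/def2-SVP; each reaction energy is taken between the separate, relaxed molecules of the two sides. For this step the calculation gives a reaction energy of 0.9 kcal/mol at B3LYP-D3(BJ)/def2-SVP and of 8.8 kcal/mol at B3LYP-D3(BJ)/def2-TZVP, a shift of +7.9 kcal/mol. Among the 73 steps counted for this class, the shift has its median at +7.7 kcal/mol; +6.9 kcal/mol to +9.6 kcal/mol holds eight of ten; not among those counted, this step lies inside that span. As to a further step of the class, the class's rule gives its reaction energy at B3LYP-D3(BJ)/def2-TZVP as the one at B3LYP-D3(BJ)/def2-SVP plus 7.7 kcal/mol, usually to within 1.9 kcal/mol, that span's farthest reach from its median; what the margin covers is the shift's spread among the counted steps, not the error of either level. This step by the rule: 0.9 kcal/mol plus 7.7 kcal/mol comes to 8.6 kcal/mol, against 8.8 kcal/mol at B3LYP-D3(BJ)/def2-TZVP; the difference, 0.2 kcal/mol, is inside the margin.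

How often such an estimate holds was counted on some computed cases of the class; for further cases it may hold less often.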